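Notes to self, one step. Groups around the reacting atoms, read straight off the drawing: `C/C(C1OCCO1)=[C:8]1/[CH2:3][C:6](=O)[O:5]1>>CC(C1OCCO1)=[C:8]=[CH2:3].O=[C:6]=[O:5]`. As drawn, from left to right, this step is a loss of carbon dioxide from a 4-alkylidene beta-lactone to an allene. The left side is one molecule, `C/C(=[C:8]1/[CH2:3][C:6](=O)[O:5]1)C1OCCO1`, with a four-membered lactone ring. C8 is the ring carbon that carries the alkylidene: its double bond joins it to a carbon outside the ring bearing a methyl group and a dioxolane ring, attached through the acetal carbon between that ring's two oxygens. C3, the ring neighbour of C8, is a methylene carbon with two hydrogens. C6 is the lactone's carbonyl carbon, with its own exocyclic oxygen, and O5 is the ring oxygen. The right side holds two molecules: the allene `[CH2:3]=[C:8]=C(C)C1OCCO1` and carbon dioxide `O=[C:6]=[O:5]`. Two bonds of the ring break, and no bond forms between atoms that were apart. C3-C6 breaks, which parts the methylene carbon from the carbonyl carbon. O5-C8 breaks, which parts the ring oxygen from the alkylidene carbon. C3-C8 rises to a double bond, with C8 as the central carbon of the allene and C3 as its methylene end. C6-O5 rises to a double bond, and C6 and O5 end up in carbon dioxide, with the exocyclic oxygen as its other oxygen. Throughout this class one molecule becomes two; a single level serves throughout, B3LYP-D3(BJ)/def2-SVP in the gas phase, for geometries and harmonic frequencies too; for both reaction energies the reactant side's energy is taken off the product side's: a difference between the separate, relaxed molecules of the two sides; 298.15 K, every species an ideal gas at 1 atm. The correction of this step is -14.4 kcal/mol: its reaction energy is 2.9 kcal/mol in electronic energy and -11.5 kcal/mol in free energy. By itself the entropy term is -12.4 kcal/mol: each of the two products has translation and rotation of its own, where the one reactant had a single share; zero-point energy and thermal enthalpy make up the other -2.0 kcal/mol of the correction. Over all 8,144 computed steps in which one molecule becomes two, whatever their class, none larger than 24 non-hydrogen atoms, the corrections have their median at -15.1 kcal/mol; -17.1 kcal/mol to -13.3 kcal/mol holds four in five; a step of an unknown class can go by this: take 15.1 kcal/mol off its electronic reaction energy, give or take 2.0 kcal/mol. The margin is too narrow for some kinds of splitting, though, which take off about 18 kcal/mol. The 60 steps counted for this class have their median correction at -14.1 kcal/mol, and four in five of the corrections lie between -14.3 kcal/mol and -13.6 kcal/mol; the step told here stands under that range. The reaction energy in free energy of a further step of this class is estimated by its electronic reaction energy less 14.1 kcal/mol, the margin being 0.5 kcal/mol, as far as that range reaches from the median; a margin here is on the correction alone, not on the reaction energy's own accuracy. The coarser rule, worked on this step, gives -12.2 kcal/mol where the calculation has -11.5 kcal/mol: 0.7 kcal/mol apart, inside the coarser rule's margin of 2.0 kcal/mol. The class's rule, worked likewise: 2.9 kcal/mol less 14.1 kcal/mol gives -11.2 kcal/mol, 0.3 kcal/mol from the computed -11.5 kcal/mol, inside the class's margin of 0.5 kcal/mol; the nearer estimate is the class's; a step beyond the end of the class's range that lies nearer the median can still lie inside the class's margin, which is that range's longer side.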